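`COC[C:6](=[CH2:5])[CH2:1][O:2][C:3](SC)=[S:9]>>COC[C:6]([CH2:5][S:9][C:3](SC)=[O:2])=[CH2:1]`

`CS[C:3]([O:2][CH2:1][C:6](C1CC1)=[CH2:5])=[S:9]>>CS[C:3](=[O:2])[S:9][CH2:5][C:6](C1CC1)=[CH2:1]`

The pair shown is made of two reactions of a single class: from left to right as drawn, a [3,3] rearrangement of an O-allylic thiono compound to the S-allylic thiolo compound, drawn as one step each time.

One group is swapped between the two structures: the methoxymethyl member has a methoxymethyl group on C6 where the cyclopropyl member has a cyclopropyl ring. On the left-hand side of each reaction, C3 carries a methylthio group, a double bond to S9 and a single bond to O2. O2 is attached to the methylene carbon C1, C1 is joined to C6, and C6 has a double bond to the methylene carbon C5. The right-hand side of each reaction has a new bond, S9-C5, and O2-C1 is gone. C3-O2 rises to a double bond and S9-C3 drops to a single bond, so C3 is a carbonyl carbon and S9 links it to C5. C1-C6 rises to a double bond and C6-C5 drops to a single bond, so C1 is the alkene's methylene end. On both sides the changed group stands directly on C6, an atom whose bonds change. In the methoxymethyl member, the group's methylene carbon is bonded to C6 and its oxygen is one atom beyond that carbon. In the cyclopropyl member, a carbon of the three-membered ring is bonded to C6.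

One definition serves both members: right-hand side less left-hand side, taken between the reactant and the product, each at its lowest located minimum; only the level changes; the reaction energies stay electronic and in the gas phase; at neither level is a structure relaxed again: reactants and products stand as optimised at B3LYP-D3(BJ)/def2-SVP; a difference of 1.0 kcal/mol or less is too close to call; above that, the lower reaction energy is the more negative or less positive one.

For the reaction energy at B3LYP/def2-SVP the calculation returns -14.9 kcal/mol for the methoxymethyl member and -13.2 kcal/mol for the cyclopropyl member; the two differ by 1.7 kcal/mol, with the methoxymethyl member the lower.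

Taken at B3LYP-D3(BJ)/def2-SVP, the reaction energy is -12.9 kcal/mol in the methoxymethyl member's case and -11.9 kcal/mol in the cyclopropyl member's, 1.0 kcal/mol from each other: no lower member is named.

On paper, the cyclopropyl member's reaction forwards and the methoxymethyl member's backwards add up to an exchange, whose energy is the cyclopropyl member's reaction energy less the methoxymethyl member's.

As the level changes, the methoxymethyl member's reaction energy shifts by +2.0 kcal/mol, the cyclopropyl member's by +1.3 kcal/mol; the difference reads +1.7 kcal/mol at B3LYP/def2-SVP and +1.0 kcal/mol at B3LYP-D3(BJ)/def2-SVP and so changes by 0.7 kcal/mol.

Within the class (143 counted pairs from 121 reactions), the median sizes are 1.0 kcal/mol for the shift of a reaction energy and 1.1 kcal/mol for the change of a difference; in eight pairs out of ten the change stays at 2.0 kcal/mol or less; a lower member can be named at B3LYP/def2-SVP in 73 pairs: at B3LYP-D3(BJ)/def2-SVP the same member is lower in 40, the other in 3, and the call is too close in 30; that count includes this pair.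

For one more pair from the class, take the difference at B3LYP-D3(BJ)/def2-SVP to be its value at B3LYP/def2-SVP: within 2.0 kcal/mol of that value eight times out of ten; in 40 of the 73 ranked pairs the lower member stays the same; for a single reaction energy the median shift, 1.0 kcal/mol, is not above the 1.1 kcal/mol by which a difference changes; agreement between the two settings is counted; the accuracy of either level is a separate matter.

The rule, applied to this pair, misses by 0.7 kcal/mol, within the 2.0 kcal/mol allowed; and a ranking is possible at B3LYP/def2-SVP (the methoxymethyl member lower) but not at B3LYP-D3(BJ)/def2-SVP.

How often such an estimate holds was counted on some computed cases of the class; for further cases it may hold less often.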